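At the reactant end of the path, before any bond has started to change, there is one open-chain molecule with no ring in it. Read from that end, the reaction is `O=C(C(F)(F)F)/[CH:8]=[CH:1]/[CH:3]=[CH:6]/CCC[CH:5]=[CH2:7]>>O=C(C(F)(F)F)[C@@H:8]1[CH2:7][C@H:5]2CCC[C@@H:6]2[CH:3]=[CH:1]1`. The step drawn here, read from left to right, is an intramolecular Diels-Alder reaction.

Walk along the chain from the ketone. The carbonyl carbon carries a trifluoromethyl group on one side and C8 on the other. C8 is double-bonded to C1, C1 is singly bonded to C3, and C3 is double-bonded to C6, so these four carbons make up the conjugated diene, with both double bonds drawn trans. From C6 a chain of three methylene groups runs on to C5, and C5 is double-bonded to C7, the terminal methylene carbon. Diene and alkene belong to one molecule, joined through that chain.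

Now the groups at the reacting carbons. C8 bears the trifluoroacetyl group. C6 bears one end of the three-carbon chain, and C5 bears the other end. C7 carries just its two hydrogens. The inner diene carbons C1 and C3 carry one hydrogen each.

Two bonds form in this step. C6-C5 forms between the diene end that holds the chain and the inner alkene carbon, and this closes a ring through the three methylene groups. C8-C7 forms between the diene end that holds the trifluoroacetyl group and the terminal methylene carbon. The three double bonds of the reactant change as well: C5-C7 drops to a single bond, C1-C8 drops to a single bond and C6-C3 drops to a single bond, while C3-C1 rises to a double bond.

The product, `O=C([C@H:8]1[CH:1]=[CH:3][C@H:6]2CCC[C@@H:5]2[CH2:7]1)C(F)(F)F`, has a six-membered ring fused to a five-membered ring. The six-membered ring runs through C8, C7, C5, C6, C3 and C1, and it keeps one double bond, between C1 and C3. The five-membered ring holds C5, C6 and the three methylene groups, so the two rings share C5 and C6. The trifluoroacetyl group stays on C8, now a ring carbon. C8, C5 and C6 are stereocentres in the product as drawn.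

At B3LYP-D3(BJ)/def2-SVP in the gas phase: electronic energies, counted from the minimum at the reactant end of the path; a bond's progress is the share made of its change in Wiberg bond order between the path's two ends. 18.9 kcal/mol up to the saddle point, -28.1 kcal/mol from end to end of the path. The saddle point has C6-C5 at 2.12 Å (bond order 0.42) and C8-C7 at 2.31 Å (bond order 0.34). There the two forming bonds have come 38% of their way on the mean; in its class, 166 steps computed alike, the median is 35% and eight of ten lie between 33% and 38%: this step lies at the upper edge of that span, within a point of its end. Up to a reaction energy of -36.3 kcal/mol, their median, these steps make up the more downhill half, with saddle points at a median of 34%; the other half at 37%: in this class the bonds have come less far at the saddle points of the more downhill steps; this step is of the less downhill half. Beside two other classes computed alike, from the most downhill on, each with its median reaction energy and the median of how far the bonds have come at its saddle points: this step's own class, 166 steps: -36.3 kcal/mol, 35%; 251 steps of the kind a [2+2] cycloaddition of two ketenes to a 4-alkylidene beta-lactone (the diketene type): -30.8 kcal/mol, 33%; 46 steps of the kind a 1,3-shift of a silyl group from nitrogen to oxygen: +9.2 kcal/mol, 51%. A next step of this step's class has 3 points to allow for around the class's median: eight of ten or more of its steps keep within that; less far the more downhill that next step is.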